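`N#C[C:7]([CH:9]=[CH2:5])=[CH2:8].C[C:2](C1CC1)=[S:6]>>C[C@@:2]1(C2CC2)[CH2:8][C:7](C#N)=[CH:9][CH2:5][S:6]1`

`N#C[C:7]([CH:9]=[CH2:5])=[CH2:8].C[C:2](c1ccccc1)=[S:6]>>C[C@:2]1(c2ccccc2)[CH2:8][C:7](C#N)=[CH:9][CH2:5][S:6]1`

Each of the two reactions drawn here, read from left to right, is a hetero-Diels-Alder reaction of a diene with a thiocarbonyl compound.

The single change between the two structures is the group on C2: a cyclopropyl group in the cyclopropyl member, a phenyl group in the phenyl member. This group is bonded directly to C2, a reacting atom that acquires a new bond. The rest of the drawing is common to both members. In the thiocarbonyl compound, C2 also carries a methyl group and is joined to sulfur S6 by the double bond C2-S6. The diene is a chain of four carbons, C8, C7, C9 and C5, with double bonds C8-C7 and C9-C5 and a cyano group on the inner carbon C7. Its terminal carbons, C8 and C5, are the sites of attack. Two bonds form: C8-C2 and C5-S6. No bond breaks. The bonds C8-C7, C9-C5 and C2-S6 each drop to a single bond, and C7-C9 rises to a double bond. Each product is a six-membered ring of one sulfur and five carbons, running S6, C2, C8, C7, C9, C5. The cyano group stands on C7, at the ring double bond C7-C9. In the ring, C2 is a saturated carbon bonded to S6 and C8, and it bears the methyl group and the cyclopropyl or phenyl group.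

The two barriers have the same kind of zero: the separated molecules; two barriers that lie 1.0 kcal/mol or less apart count as too close to call; every barrier below is computed at B3LYP-D3(BJ)/def2-SVP in the gas phase; one set of geometries, from B3LYP-D3(BJ)/def2-SVP, serves both kinds of energy, and the harmonic frequencies come from there too; for the free energies every molecule counts as an ideal gas at 1 atm and 298.15 K; from two separated molecules a barrier in free energy also counts the free motion that is lost when the two move as one at the saddle point, which the electronic energy leaves out.

In electronic energy, the cyclopropyl member has a barrier of 7.5 kcal/mol and the phenyl member one of 6.2 kcal/mol; the phenyl member's is the lower by 1.3 kcal/mol.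

In free energy the barrier is 22.6 kcal/mol for the cyclopropyl member and 21.2 kcal/mol for the phenyl member, a gap of 1.4 kcal/mol with the phenyl member as the lower.

From electronic energy to free energy the cyclopropyl member's barrier moves by +15.1 kcal/mol and the phenyl member's by +15.0 kcal/mol; taken as the phenyl member's barrier less the cyclopropyl member's, the gap is -1.3 kcal/mol in electronic energy and -1.4 kcal/mol in free energy, a move of 0.1 kcal/mol.

With 80 pairs of 107 reactions of this class counted, 14.8 kcal/mol is the median size of a barrier's move and 0.2 kcal/mol that of a gap's; eight of ten gaps move by 0.6 kcal/mol or less; of the 57 pairs with a called gap in electronic energy the order is the same in free energy for 54, the other way round for none and too close to call for 3; the class's count takes in this pair too.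

If a further pair of this class is in question, what the gap is in electronic energy serves as the estimate in free energy, and eight of ten stay within 0.6 kcal/mol of that; against a gap's 0.2 kcal/mol, a barrier's own median move is 14.8 kcal/mol: twice as much or more; what is counted is what the change of the kind of energy does to a pair's gap, not the error of the harmonic treatment.

This pair's own move of the gap, 0.1 kcal/mol, lies within the 0.6 kcal/mol that covers eight cases of ten; the phenyl member has the lower barrier in electronic energy and in free energy alike: the order holds.

How often such an estimate holds was counted on some computed cases of the class; for further cases it may hold less often.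

Outside that comparison, on the same geometries, the more reliable ωB97M-V/def2-TZVP gives electronic barriers of 14.6 kcal/mol for the cyclopropyl member and 12.9 kcal/mol for the phenyl member.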